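`COC[C@@H:8]1[CH:2]=[CH:7][CH2:6][O:3][S@:1]1=O`

Which bonds have to be made and broken here, C8-S1 and C6-O3 among them? Read them off the reaction: `COC[C@@H:8]1[CH:2]=[CH:7][CH2:6][O:3][S@:1]1=O>>COC/[CH:8]=[CH:2]\[CH:7]=[CH2:6].O=[S:1]=[O:3]`. As drawn, from left to right, this step is a retro-hetero-Diels-Alder loss of sulfur dioxide from a sultine to a diene. What is the molecule on the left? You have a six-membered ring of S1, O3, C6, C7, C2 and C8, with a double bond between C2 and C7. S1 is bonded to O3 and C8 and carries a further oxygen outside the ring. C6 is a methylene group between C7 and O3. C8 bears a hydrogen and a methoxymethyl side chain, and both C8 and S1 are stereocentres as drawn. And on the right? You find two separate molecules. One is sulfur dioxide, where S1 holds O3 and that further oxygen. The other is an open chain of four carbons, C8, C2, C7 and C6, with the methoxymethyl side chain on C8 and a methylene end at C6. What is gone? C8-S1 breaks, and C6-O3 breaks. What is new? C8-C2 rises to a double bond, C7-C6 rises to a double bond, and O3-S1 rises to a double bond, while C2-C7 drops to a single bond. At C8-C2, the drawing puts the side chain and C7 on the same side. The energies are electronic, in the gas phase; by reaction energy is meant the difference between the separate, relaxed molecules of the two sides; both levels are run on one set of geometries, from B3LYP-D3(BJ)/def2-SVP. This step's reaction energy is 12.5 kcal/mol at M06-2X/def2-TZVP and 10.3 kcal/mol at ωB97M-V/def2-TZVP: the reaction energy shifts by -2.2 kcal/mol. Within the class, over 326 counted steps, shifts run from -2.5 kcal/mol to -1.1 kcal/mol in eight cases of ten, with a median of -2.0 kcal/mol; this step, one of those counted, lies inside that span. For a further step of this class, the class's rule gives its reaction energy at ωB97M-V/def2-TZVP as the one at M06-2X/def2-TZVP less 2.0 kcal/mol, with a margin of 0.9 kcal/mol, as far as that span reaches from the median; that margin is on the change of level alone. For this step the rule yields 12.5 kcal/mol less 2.0 kcal/mol, that is 10.5 kcal/mol; the value computed at ωB97M-V/def2-TZVP is 10.3 kcal/mol; the difference, 0.2 kcal/mol, is inside the margin.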